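In the step `C=[C:3](C)[C:9](=O)/[C:6](C)=[C:1](\C)N>>C=[C:3](C)[C:1](C)(N)[C:6](C)=[C:9]=O`, C1-C3 has to form and C9-C3 has to break: what barrier does this step have?

The steps of its class are taken from two public data sets and computed anew: those in which the same pattern of bonds between the same elements forms, breaks and changes in order.

The reactant is an open-chain enaminone, a ketone with C9 as its carbonyl carbon. C9 bears the carbonyl oxygen and two carbon neighbours, C3 and C6. C3 is the central carbon of an isopropenyl group: it bears a methyl group, is double-bonded to a methylene end and is joined to C9 by a single bond. C6 bears a methyl group, is joined to C9 by a single bond and is double-bonded to C1. C1 bears a methyl group and an amino group. The four carbons C3, C9, C6 and C1 therefore make an open chain, with C3 and C1 at its two ends. None of these four carbons carries a hydrogen, and neither structure has a formal charge as drawn.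

The step joins the two ends of that chain and detaches C3 from C9. C9-C3 breaks and C1-C3 forms. C9-C6 rises to a double bond, and C6-C1 drops to a single bond. The isopropenyl group stays intact as drawn, with its methyl group and its methylene end. At the saddle point the reacting atoms C1, C3, C6 and C9 form a ring of four atoms.

The product is a ketene. C9 now bears only the oxygen and C6, with a double bond to each. C1 has become a quaternary carbon, bearing the methyl group, the amino group, C6 and C3.

Electronic energies in the gas phase, barriers from the minimum at the reactant end of the path; both levels on geometries from B3LYP-D3(BJ)/def2-SVP.

-0.8 kcal/mol: by so much this step's barrier moves from B3LYP/def2-SVP, 61.2 kcal/mol, to B3LYP-D3(BJ)/def2-SVP, 60.4 kcal/mol.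

Over 808 steps of the class, computed alike, that change has a median of -0.4 kcal/mol; its middle eight tenths run from -1.4 kcal/mol to +0.4 kcal/mol: this step lies inside that span.

A small median move, -0.4 kcal/mol: what counts on a next step of this class computed alike is the allowance, 1.0 kcal/mol around the barrier at B3LYP/def2-SVP with the median added: it held in eight of ten or more of these steps.

For this step too the sum came within the allowance: 60.8 kcal/mol, 0.4 kcal/mol from its barrier at B3LYP-D3(BJ)/def2-SVP; taken as it is, the barrier at B3LYP/def2-SVP misses that at B3LYP-D3(BJ)/def2-SVP by 0.8 kcal/mol; this step is one of the 808 steps counted.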